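Which bonds have to be made and broken in `COC(=O)C[N+:1](=[CH2:6])[O-:3].CC/[CH:9]=[CH:2]/C>>CC[C@H:9]1[CH2:6][N:1](CC(=O)OC)[O:3][C@@H:2]1C`? I read off two new ones, C6-C9 and O3-C2. C6-N1 drops to a single bond. C9-C2 drops to a single bond. As drawn, from left to right, this step is a 1,3-dipolar cycloaddition of a nitrone to an alkene. C6 and O3 are the ends of the dipole, with N1 between them. C9 carries the ethyl group and C2 carries the methyl group. The ester arm stays on N1. The product ring holds five atoms: C9, C6, N1, O3 and C2.

I take the exo saddle point, where the reacting atoms form a ring of five. How high is it? Which energy do I mean by that? Counted from where? I fix the convention now: energies are given in electronic energy at ωB97M-V/def2-TZVP//B3LYP-D3(BJ)/def2-SVP in the gas phase and a barrier is counted from the separated molecules, unless something else is named. My starting figure is a barrier that comes to 12.2 kcal/mol in electronic energy above the separated molecules at ωB97M-V/def2-TZVP//B3LYP-D3(BJ)/def2-SVP in the gas phase.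

Now I walk through the kinds of energy, one at a time. I take the vibrational zero point and write down a barrier that comes to 13.6 kcal/mol in electronic energy with zero-point energy above the separated molecules at ωB97M-V/def2-TZVP//B3LYP-D3(BJ)/def2-SVP in the gas phase. The thermal terms bring me to a barrier that comes to 13.0 kcal/mol in enthalpy above the separated molecules at ωB97M-V/def2-TZVP//B3LYP-D3(BJ)/def2-SVP in the gas phase. The free energy of activation is the free energy of the saddle point minus that of the starting state, with all thermal and entropic terms counted in. I note a barrier that comes to 26.2 kcal/mol in free energy (harmonic, 1 atm) above the separated molecules at ωB97M-V/def2-TZVP//B3LYP-D3(BJ)/def2-SVP in the gas phase. I swap the treatment of the soft vibrations and get a barrier that comes to 27.2 kcal/mol in free energy (low modes after Grimme, 1 atm) above the separated molecules at ωB97M-V/def2-TZVP//B3LYP-D3(BJ)/def2-SVP in the gas phase. Next I change the standard state and note a barrier that comes to 24.3 kcal/mol in free energy (harmonic, 1 M) above the separated molecules at ωB97M-V/def2-TZVP//B3LYP-D3(BJ)/def2-SVP in the gas phase. The same change on the other treatment gives a barrier that comes to 25.3 kcal/mol in free energy (low modes after Grimme, 1 M) above the separated molecules at ωB97M-V/def2-TZVP//B3LYP-D3(BJ)/def2-SVP in the gas phase.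

That leaves the zero. So far I have counted from the separated molecules. The two partners also form a complex, and that minimum at the reactant end of the path is a starting point of its own. I restart the count there and get a barrier that comes to 17.2 kcal/mol in electronic energy above the complex of the two partners at ωB97M-V/def2-TZVP//B3LYP-D3(BJ)/def2-SVP in the gas phase. The same move on the free energy gives a barrier that comes to 19.0 kcal/mol in free energy (low modes after Grimme, 1 atm) above the complex of the two partners at ωB97M-V/def2-TZVP//B3LYP-D3(BJ)/def2-SVP in the gas phase.

Where does the step lead?

The path ends with a reaction energy that comes to -32.4 kcal/mol in electronic energy between the minima at the two ends of the path at ωB97M-V/def2-TZVP//B3LYP-D3(BJ)/def2-SVP in the gas phase. The smaller basis gives a reaction energy that comes to -26.0 kcal/mol in electronic energy between the minima at the two ends of the path at B3LYP-D3(BJ)/def2-SVP in the gas phase.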